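Which bonds have to be made and broken between the labelled atoms of `F/[CH:5]=[CH:1]/[CH:2]=[CH2:4].O=C1CC[CH:3]=[C:9]1Br>>O=C1CC[C@H:3]2[C@H:5](F)[CH:1]=[CH:2][CH2:4][C@@:9]12Br`?

The step drawn here, read from left to right, is a Diels-Alder reaction.

Two bonds have to form: C4-C9 and C5-C3. No bond breaks outright. C2-C1 rises to a double bond, while C4-C2, C1-C5 and C9-C3 each drop to a single bond.

What are the two molecules? The diene `[CH2:4]=[CH:2]/[CH:1]=[CH:5]/F` is an open chain of four carbons running C5, C1, C2, C4, in which the double bonds C1-C5 and C4-C2 flank the single bond C2-C1. The other partner, `O=C1CC[CH:3]=[C:9]1Br`, is a five-membered ring ketone. Its double bond C9-C3 lies in the ring, and C9 is joined directly to the carbonyl carbon.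

What sits at the reacting atoms? C5 carries fluorine and one hydrogen, C1 and C2 carry one hydrogen each, and C4 is a methylene end. On the ring, C9 carries bromine and C3 carries one hydrogen.

Which end of the diene meets which ring carbon? The methylene end C4 bonds to C9, the carbon with bromine, and the fluorine end C5 bonds to C3, the carbon with hydrogen. At the saddle point the reacting atoms form a ring of six atoms, and its shape is exo.

What is new in the product `O=C1CC[C@H:3]2[C@H:5](F)[CH:1]=[CH:2][CH2:4][C@@:9]12Br`? A six-membered carbon ring now shares the C9-C3 edge with the five-membered ring, and its one double bond is C2-C1. C9 now bears bromine and no hydrogen, C5 bears fluorine and one hydrogen, C3 bears one hydrogen, and C4 is a ring methylene. The drawing fixes the configuration at C3, C5 and C9.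

Gas phase, electronic energies, barriers from the separated molecules; the geometries come from B3LYP-D3(BJ)/def2-SVP.

Between B3LYP-D3(BJ)/def2-SVP and B3LYP-D3(BJ)/def2-TZVP this step's barrier moves by +4.3 kcal/mol: from 15.2 kcal/mol to 19.5 kcal/mol.

Of its class 3,831 steps are computed alike: for them that move has a median of +4.1 kcal/mol, and eight of ten lie between +3.3 kcal/mol and +5.1 kcal/mol: this step lies inside that span.

A next step of this class computed alike: its barrier at B3LYP-D3(BJ)/def2-SVP plus the class's median, give or take 1.0 kcal/mol, is what to expect at B3LYP-D3(BJ)/def2-TZVP: it held in eight of ten or more of these steps.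

On this step itself 15.2 kcal/mol with the median added gives 19.3 kcal/mol, 0.2 kcal/mol from the 19.5 kcal/mol at B3LYP-D3(BJ)/def2-TZVP: within that allowance.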